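`Cc1nc(C(=O)O)nc2ccc(-c3ccc(O[CH2:2][c:5]4c(C(C)C)o[n:9][c:1]4-[c:8]4[c:3]([Cl:6])ccc[c:4]4[Cl:7])cc3)cc12`

We start at C8-C1, the single bond that joins a benzene ring to a five-membered isoxazole ring. The whole structure goes on the board: `Cc1nc(C(=O)O)nc2ccc(-c3ccc(O[CH2:2][c:5]4c(C(C)C)o[n:9][c:1]4-[c:8]4[c:3]([Cl:6])ccc[c:4]4[Cl:7])cc3)cc12`. Everything else rides along. The isoxazole carries an isopropyl group beside its ring oxygen, and its methylene leads through an ether oxygen to a para-substituted benzene ring, then on to a quinazoline bearing a methyl group and a carboxylic acid. We set that arm aside for now and watch the two rings on C8-C1. No bond forms or breaks: this is a biaryl-type turn through the plane. We mark the four ring atoms that flank the bond. Around C8-C1, C5 bears a methylene carbon, N9 is bare, C3 bears a chlorine and C4 bears a chlorine.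

The drawing gives us the connections and leaves the motion open, and we put our questions on the board. Which atoms face each other when the two rings pass through one plane? How twisted are the rings at the ends of the turn, and how flat do they get at the top? How near does each chlorine come to what it meets? Does C8-C1 stretch, and does the angle at C1 open? What does the crossing cost, and do the two ends differ in energy?

We take these in order. In the flat form C3 lines up with N9, and C4 with C5. In the form it leaves the angle between the two ring planes is about 75°, at the transition state 9°, in the form it reaches about 75°. The torsion C3-C8-C1-C5 is -172° at the transition state. We go first to the side with the ring nitrogen. The nearest approach on that side is Cl6···N9 at 2.71 Å. Then we cross to the side with the methylene. Cl7···H2 at 2.42 Å is the closest contact on its side at the transition state. Now we read the framework. C8-C1 is 1.48 Å in the form it leaves, 1.51 Å at the transition state and 1.48 Å in the form it reaches. The angle C8-C1-C5 reads 139° at the transition state, against 127° in the form it leaves and 127° in the form it reaches.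

At last we come to the energies. Gas phase and electronic energy hold throughout, and the start of the turn is the zero. The neural network potential OrbMol v2 was trained to reproduce ωB97M-V/def2-TZVPD; only one starting conformer was followed. The turn costs a 24.4 kcal/mol barrier, and we write that at the top of our curve. The two minima lie 0.0 kcal/mol apart, too little to call one the lower. The opposite turn meets the same kinds of group, as one ring is alike on both sides of the axis.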